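Let us put on the board what the forecaster could see, and what not. It had the two drawn structures, `O=C(C/[CH:4]=[N:9]/[CH3:3])[N:7]=[CH2:6]` and `O=C1C[CH:4]([N:9]=[CH2:3])[N:7]1[CH3:6]`, the list of bonds that change, the level and the medium. It had no number from any calculation.

We read the drawings ourselves before we go on. In the reactant H3 sits on the methyl carbon C3, which hangs on the imine nitrogen N9. At the other side of the carbonyl group stands N7 with its methylene carbon C6. In the product C6-H3 is a new bond and C3-H3 is lost. C4-N7 closes a ring of four atoms that holds the carbonyl carbon. C3-N9 rises to a double bond, C4-N9 drops to a single bond, and C6-N7 drops to a single bond. The reacting atoms C3, H3, C6, N7, C4 and N9 form a ring of six at the saddle point.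

Now the forecast. The forecaster reasoned that taking a hydrogen from a plain methyl group through a six-membered arrangement should already be costly. It reasoned that the short tether should add to the cost, since the chain would have to close a small ring while the hydrogen is held between two carbons. The forecaster thought that the carbonyl group next to N7 would make that nitrogen a poorer partner, but it thought that C6 would take up a hydrogen readily. On the barrier it therefore expected a large number. The forecaster argued that the hydrogen would gain little on arriving at C6, so it expected the new bond to hydrogen to be short at the saddle point. The forecaster held that the small ring should keep the new carbon-nitrogen contact short for a transfer of this kind. For the look of the transition state it expected something central.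

What do the still pictures say? At the saddle point the calculation gives 1.43 Å for C6-H3 and 1.92 Å for C4-N7 and 1.34 Å for C3-H3 at the transition state. For the bond orders we need a convention: bond orders are Wiberg bond orders in the IAO basis and charges are IAO charges, at B3LYP-D3(BJ)/def2-SVP on the data set's geometries. With that, the calculation gives C6-H3 with a bond order of 0.42 at the transition state, C4-N7 with a bond order of 0.46 and C3-H3 with a bond order of 0.51. On how far each has come: C6-H3 has made 44% of its change in bond order, and C4-N7 has made 47% of its change in bond order. The breaking bond is next: C3-H3 has made 47% of its change in bond order. At the transition state, C6-H3, C4-N7 and C3-H3 are about equally far along. The three bonds that keep their atoms joined show up as C3-N9 with a bond order of 1.36 at the transition state, C4-N9 with a bond order of 1.43 and C6-N7 with a bond order of 1.41.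

Now we need energies, and a word on them: what follows is electronic energy at B3LYP-D3/TZVP in the gas phase wherever nothing else is named, with each barrier counted from the reactant as the data set optimised it on its own. The energies are the RGD1 data set's own, at B3LYP-D3/TZVP; the set assigned the saddle point to this reaction with a trained classifier and reports no path followed from it at a DFT level; bond orders and charges are ours, at B3LYP-D3(BJ)/def2-SVP on the data set's geometries. For the forward step the calculation gives a 41.7 kcal/mol barrier in electronic energy at B3LYP-D3/TZVP in the gas phase (above the reactant as the data set optimised it on its own). Between the two sides it gives a reaction energy of -3.3 kcal/mol in electronic energy at B3LYP-D3/TZVP in the gas phase (between the molecules of the two sides, each as the data set optimised it on its own). For the way back it gives a 45.0 kcal/mol reverse barrier in electronic energy at B3LYP-D3/TZVP in the gas phase (above the product as the data set optimised it on its own).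

We go through the guesses one at a time. On the height: the blind forecast of 45.0 kcal/mol for the barrier in electronic energy at B3LYP-D3/TZVP in the gas phase (above the reactant as the data set optimised it on its own) came out 3.3 kcal/mol too high. On the new bond to hydrogen: the blind forecast of 1.40 Å for C6-H3 at the transition state came out 0.03 Å too short, which counts as a hit. On the bond that closes the ring: the forecast of 2.05 Å for C4-N7 came out 0.13 Å too long, which counts as a hit. On the look of the saddle point: the blind forecast that the transition state would be central holds: the transition state is central.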